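I start with the ring as drawn: `C[C:8]1(C)[CH:1]=[C:3](c2cc(F)cc(F)c2)[CH:4]=[CH:5][S:2]1`. The ring has six atoms. S2 is bonded to C5 and to C8, and C8 carries two methyl groups. The aryl group sits on C3. The bond that must break is S2-C8. I write the whole step for this member: `C[C:8]1(C)[CH:1]=[C:3](c2cc(F)cc(F)c2)[CH:4]=[CH:5][S:2]1>>C[C:8](C)=[CH:1]/[C:3](c1cc(F)cc(F)c1)=[CH:4]\[CH:5]=[S:2]`. S2-C8 breaks. S2-C5 rises to a double bond, C8-C1 rises to a double bond, and C3-C4 rises to a double bond. C1-C3 drops to a single bond, and C4-C5 drops to a single bond.

Now the one change. The first member carries 3,5-difluorophenyl on C3. The second, `C[C:8]1(C)[CH:1]=[C:3](c2ccc(Br)cc2)[CH:4]=[CH:5][S:2]1`, carries 4-bromophenyl on C3. C1 stands between C3 and C8, and C4 and C5 stand between C3 and S2. So the group sits further off, on neither atom of the breaking bond and on no neighbour of either.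

What would one forecast from this alone? The forecaster pictured a concerted opening with weak polarity. The forecaster reasoned that the aryl ring would stay conjugated from reactant to saddle point, so its influence should largely cancel. It reasoned that 3,5-difluorophenyl would slightly disfavor positive character at C3. The forecaster expected the para bromine to give some donation back into its ring. The forecaster judged that effect to be diluted by distance and by the gem-dimethyl carbon. The forecaster concluded that the two barriers would come out about the same, with the 4-bromophenyl member expected very slightly lower.

Now the energies. The setting, unless another is named: electronic energy, ωB97M-V/def2-TZVP//B3LYP-D3(BJ)/def2-SVP, the gas phase; a barrier is measured from the reactant at its lowest located minimum. The blind forecast that the two barriers would come out about the same does not hold: the barrier in electronic energy above the reactant at its lowest located minimum at ωB97M-V/def2-TZVP//B3LYP-D3(BJ)/def2-SVP in the gas phase for the 4-bromophenyl member, 32.0 kcal/mol, is higher than that for the 3,5-difluorophenyl member, 30.2 kcal/mol. As for the size of the gap, the blind forecast of 0.4 kcal/mol for the gap between the two barriers in electronic energy above the reactant at its lowest located minimum at ωB97M-V/def2-TZVP//B3LYP-D3(BJ)/def2-SVP in the gas phase came out 1.4 kcal/mol too small. I fix the difference from one member to the other: in the calculation, the barrier in electronic energy above the reactant at its lowest located minimum at ωB97M-V/def2-TZVP//B3LYP-D3(BJ)/def2-SVP in the gas phase of the 4-bromophenyl member lies 1.8 kcal/mol above that of the 3,5-difluorophenyl member.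

Next I look at each saddle point. By bond order is meant the Wiberg bond order in the IAO basis, by charge the IAO charge, at B3LYP-D3(BJ)/def2-SVP. I take the breaking bond first, and I ask about its two atoms, S2 and C8. The two members are about the same in the charge on S2 and the charge on C8, all at the transition state.

Where on the path does the saddle point sit? The transition state is late in both members.

Where does the step end? The reaction energy in electronic energy between the reactant and the product, each at its lowest located minimum at ωB97M-V/def2-TZVP//B3LYP-D3(BJ)/def2-SVP in the gas phase for the 3,5-difluorophenyl member, 18.0 kcal/mol, is lower than that for the 4-bromophenyl member, 21.2 kcal/mol.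

One comparison remains. The barrier in electronic energy above the reactant at its lowest located minimum at B3LYP-D3(BJ)/def2-SVP in the gas phase for the 3,5-difluorophenyl member, 21.6 kcal/mol, is lower than that for the 4-bromophenyl member, 23.6 kcal/mol.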